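`C[N:8]([CH:2]=O)[CH:1]=[O:3]`

Two bonds carry this rearrangement: C2-O3 forms and N8-C2 breaks. In the starting material `C[N:8]([CH:2]=O)[CH:1]=[O:3]` the nitrogen N8 holds a methyl group and two formyl groups, one through C1 and one through C2. In the product `C/[N:8]=[CH:1]/[O:3][CH:2]=O` the formyl carbon C2 is attached to O3, the oxygen that began as the carbonyl oxygen on C1. The formyl group has moved from nitrogen to oxygen within one molecule.

The drawn structures show what the rest of the skeleton does. N8-C1 rises to a double bond. C1-O3 drops to a single bond. So an imide becomes a formate ester of an imidic acid, and nothing is added or expelled.

At the saddle point the reacting atoms N8, C1, O3 and C2 form a ring of four atoms. C2 has to reach O3 while it is still tied to N8, and only C1 lies between these two.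

For anyone planning around such a shift, the practical questions are plain. How high is the barrier for passing through this ring? How far does the answer depend on the level chosen for the energy? What does the dispersion term contribute?

A convention comes before any number: barriers are counted from the minimum at the reactant end of the path; unless something else is named they are given in electronic energy, in the gas phase, at B3LYP-D3(BJ)/def2-SVP. The saddle point and the minima on both sides of it were optimised at that level, and the other levels are single points on those structures.

For the formyl shift, keeping the structures of the saddle point and of the minima on both sides as B3LYP-D3(BJ)/def2-SVP gave them, the barrier in electronic energy above the minimum at the reactant end of the path in the gas phase is 44.0 kcal/mol at B3LYP-D3(BJ)/def2-SVP, 43.2 kcal/mol at B3LYP/def2-SVP and 44.5 kcal/mol at M06-2X/def2-TZVP.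

The product end of the path is the next thing to ask about. At the level of the geometries the calculation finds a reaction energy in electronic energy between the minima at the two ends of the path at B3LYP-D3(BJ)/def2-SVP in the gas phase that comes to 21.2 kcal/mol.

Now the dispersion term. Switching it off leaves a reaction energy in electronic energy between the minima at the two ends of the path at B3LYP/def2-SVP//B3LYP-D3(BJ)/def2-SVP in the gas phase that comes to 20.2 kcal/mol. As for the climb, at B3LYP-D3(BJ)/def2-SVP, in electronic energy, the D3(BJ) dispersion term moves the barrier, counted from the minimum at the reactant end of the path, by 0.8 kcal/mol, which counts as about the same.

The remaining level changes both the functional and the basis set. For the two ends of the path it returns a reaction energy in electronic energy between the minima at the two ends of the path at M06-2X/def2-TZVP//B3LYP-D3(BJ)/def2-SVP in the gas phase that comes to 18.4 kcal/mol. For the saddle point, set against B3LYP-D3(BJ)/def2-SVP, M06-2X/def2-TZVP//B3LYP-D3(BJ)/def2-SVP moves the barrier, counted from the minimum at the reactant end of the path, by 0.6 kcal/mol, which counts as about the same, both in electronic energy in the gas phase.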